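Two bonds have to be made in `O=Cc1cccc([C:1]#[N+:5][S-:2])c1.C[CH:6]=[CH2:4]>>C[C@@H:6]1[S:2][N:5]=[C:1](c2cccc(C=O)c2)[CH2:4]1`: C1-C4 and S2-C6. No bond breaks as drawn. C1-N5 is a triple bond on the left and a double bond on the right, and C4-C6 drops to a single bond.

Now the labels. C1 is the carbon of the nitrile sulfide unit, and it carries the benzene ring with the aldehyde group in the meta position. N5 stands between C1 and S2, with a formal positive charge on N5 and a formal negative charge on S2. The three atoms C1, N5 and S2 thus form one chain, and its two ends, C1 and S2, are the atoms that take up the alkene carbons. On the alkene `[CH2:4]=[CH:6]C`, C4 is the methylene end and C6 is the carbon that bears the methyl group. C1 pairs with the methylene end, and S2 pairs with the carbon bearing the methyl group. The aldehyde group appears unchanged on both sides.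

The product `C[C@H:6]1[CH2:4][C:1](c2cccc(C=O)c2)=[N:5][S:2]1` holds a five-membered ring. Around that ring the atoms run S2, N5, C1, C4, C6 and back to S2. Both formal charges are gone there, and C6 is drawn as a stereocentre. The step drawn here, read from left to right, is a 1,3-dipolar cycloaddition of a nitrile sulfide to an alkene.

Following these atoms along the path takes two conventions. Barriers are counted from the complex of the two partners; unless something else is named they are given in electronic energy, in the gas phase, at B3LYP-D3(BJ)/def2-SVP. The charges are IAO charges and the bond orders are of Wiberg's kind, in the IAO basis. The path has a single stage.

At what distances do C1-C4 and S2-C6 stand on the climb to the transition state? In the calculation, at 24% of the stretch of the path in which the bonds change the electronic energy at B3LYP-D3(BJ)/def2-SVP in the gas phase is 10.5 kcal/mol above the complex of the two partners, with C1-C4 at 2.39 Å (bond order 0.17), S2-C6 at 2.92 Å (0.14).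

Where does the transition state lie? As computed, the transition state comes at 33% of the stretch of the path in which the bonds change. Judged by how far the bond changes have come at the transition state, 25% on average (under 40% early, over 60% late), the transition state is early; the per cent of the stretch says where it lies on the way, which is another measure.

How high does the transition state stand? The calculation finds a barrier in electronic energy above the complex of the two partners at B3LYP-D3(BJ)/def2-SVP in the gas phase that comes to 11.2 kcal/mol. Beside it stands a barrier in electronic energy above the complex of the two partners at ωB97M-V/def2-TZVP//B3LYP-D3(BJ)/def2-SVP in the gas phase that comes to 14.0 kcal/mol.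

How long are C1-C4 and S2-C6 on the far side of the transition state? On the computed path, at 96% of the stretch of the path in which the bonds change the electronic energy at B3LYP-D3(BJ)/def2-SVP in the gas phase is 29.7 kcal/mol below the complex of the two partners, with C1-C4 at 1.55 Å (bond order 0.97), S2-C6 at 2.16 Å (0.85). The point at 96% of that stretch is not the path's end: its energy stands 10.3 kcal/mol above the minimum at the product end of the path. The calculation gives the step a reaction energy in electronic energy between the minima at the two ends of the path at B3LYP-D3(BJ)/def2-SVP in the gas phase that comes to -40.0 kcal/mol. B3LYP-D3(BJ)/def2-SVP puts this step's reaction energy too high: on the same geometries ωB97M-V/def2-TZVP gives -49.5 kcal/mol.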